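`[CH2:7]=[N+:5]=[N-:8].COC(=O)[C:1](CO)=[CH2:3]`

Notes to self on one ring closure. The alkene carbon C1 carries two groups, a methyl ester and a hydroxymethyl group, and its neighbour C3 is a plain methylene end with two hydrogens on it. The other molecule is diazomethane: C7 is its carbon, also with two hydrogens, N5 is the central nitrogen with the formal plus charge, and N8 is the terminal nitrogen with the formal minus charge. The whole reaction as drawn: `[CH2:7]=[N+:5]=[N-:8].COC(=O)[C:1](CO)=[CH2:3]>>COC(=O)[C@:1]1(CO)[N:8]=[N:5][CH2:7][CH2:3]1`.

Reading across the arrow, C7-C3 forms and joins the two methylene carbons. N8-C1 forms and joins the terminal nitrogen to the carbon with the two groups. C7-N5 drops to a single bond, and C3-C1 drops to a single bond. N5-N8 is drawn double on both sides, so the drawing alone says nothing about it. Going round the product, the ring runs C1, N8, N5, C7, C3 and back to C1, which makes five ring atoms. Both nitrogens stay in that ring, and the formal charges are gone from the drawing. C1 now holds four different groups: the ester, the hydroxymethyl group, N8 and C3. The drawing gives one configuration there. The ester and the hydroxymethyl group keep all their own bonds. Note the orientation too: the drawn product has N8 on C1 and C7 on C3.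

Both new bonds form in the same step, which runs from the complex of the two partners through one saddle point to the ring. At that saddle point the reacting atoms form a ring of five atoms, and the ester carbonyl is s-cis to the reacting C3-C1 double bond. How high is it?

Energies are electronic, at B3LYP-D3(BJ)/def2-SVP; the barrier is counted from the complex of the two partners; each number in a solvent rests on single points at the gas-phase geometries and is set against the gas phase; 0.5 kcal/mol or less counts as about the same. The calculation gives this step a barrier of 11.9 kcal/mol in the gas phase. For acetonitrile, the conductor-like model lowers the barrier by 2.2 kcal/mol; SMD lowers it by 2.5 kcal/mol. For toluene, the conductor-like model lowers the barrier by 1.2 kcal/mol; SMD lowers it by 1.4 kcal/mol. Of the two solvents in the conductor-like model, acetonitrile gives the lower barrier, by 1.0 kcal/mol. By charge is meant the IAO charge. The labelled atoms are the alkene carbons C1 and C3 and the diazomethane atoms C7, N5 and N8: at them C7-C3 and N8-C1 form, C7-N5 and C3-C1 drop to single bonds, and N5-N8 is drawn double on both sides. At the transition state the labelled atoms bear 0.22 e less charge, signs aside, than at the reactant end of the path. Take 100 steps computed alike whose labelled atoms bear over 0.10 e less charge, signs aside, at the transition state: acetonitrile in the conductor-like model lowers the barrier in 30 of them, leaves it about the same in 35 and raises it in 35; this step is among the 30 with the lower barrier; in SMD acetonitrile lowers this step's barrier.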